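A: How high is the barrier in this biaryl?

B: Let us begin with the drawing. Here is the molecule: `O=C1N(C[C@@H](O1)CO)c1c[c:5]([F:10])[c:8]([cH:2]c1)-[c:6]1[cH:1]ccc[c:7]1[O:3]C(F)(F)F`. OrbMol v2 (a neural network potential) yielded both energies and geometries.

A: What do you read off it?

B: An oxazolidinone ring carries a hydroxymethyl group on the carbon beside its ring oxygen, and its ring nitrogen holds a benzene ring. That benzene ring joins through C6-C8 to another benzene ring, and a trifluoromethoxy group hangs from C7 through O3. The start and the end are drawn alike.

A: What moves, then?

B: The motion is a rotation about the bond linking two aromatic rings, by way of the flat form.

A: What sits beside that bond?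

B: Of the four atoms beside the axis, C1 bears a hydrogen, C7 bears an ether oxygen, C2 bears a hydrogen and C5 bears a fluorine.

A: The drawing leaves the rest open: which edge passes which, how the angles run, and what the turn costs. Which edge passes which?

B: At the saddle point C7 faces C2 and C1 faces C5. At the transition state the torsion angle C7-C6-C8-C5 comes to -175°. A second flat form, C7 beside C5, was left out.

A: How does the twist run along the path, and what does the axis bond do?

B: The twist about C6-C8 reads 4° in the transition state, against about 50° before the turn and about 55° after the turn. At the saddle point C6-C8 stands at 1.50 Å; it is 1.48 Å before the turn and 1.48 Å after the turn.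

A: How near do the atoms come as the edges pass, and does the angle at C6 move?

B: Where C7 passes C2, the nearest approach is O3···H2 at 2.06 Å. Where C1 passes C5, H1···F10 closes to 1.96 Å in the transition structure. The angle C1-C6-C8 keeps the value 121° from start to end.

A: What was the method fitted to?

B: The potential stands in for ωB97M-V/def2-TZVPD.

A: Back to my opening question, then. What does the turn cost?

B: Numbers mean gas-phase electronic energy, counted from the first minimum. The turn carries a barrier of 7.9 kcal/mol. The path was followed from a single starting conformer. The end minus the start comes to 0.8 kcal/mol, and the two count as level.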